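The question is which bonds change in this step, between which atoms, and what each reacting atom bears on either side of it. In the reactant `C[B:4](C)[CH2:8]/[CH:3]=[CH:5]/c1ccccc1`, boron B4 carries two methyl groups and is bonded to the methylene carbon C8. C8 is joined to C3, which bears one hydrogen, and C3 is doubly bonded to C5, which bears one hydrogen and a phenyl group. The double bond is drawn trans, with C8 and the phenyl group on opposite sides of it. Boron and the phenyl group stand at opposite ends of the three-carbon chain C8, C3, C5. Boron is bonded to three carbon atoms, and the molecule carries no formal charge. The reaction as drawn is `C[B:4](C)[CH2:8]/[CH:3]=[CH:5]/c1ccccc1>>C[B:4](C)[C@H:5](c1ccccc1)[CH:3]=[CH2:8]`. The step drawn here, read from left to right, is a 1,3-borotropic shift of an allylboron compound. Four bonds are concerned, all among the atoms B4, C8, C3 and C5. B4-C8 breaks, and B4-C5 forms, which places boron on the carbon that bears the phenyl group. C8-C3 rises to a double bond. C3-C5 drops to a single bond. The two methyl groups remain on B4, and the phenyl group remains on C5. The product `C[B:4](C)[C@H:5](c1ccccc1)[CH:3]=[CH2:8]` has a terminal double bond between C3 and C8: C8 is now a methylene end with two hydrogens, and C3 bears one hydrogen and links that double bond to C5. C5 now bears B4, the phenyl group, C3 and one hydrogen. C5 is a stereocentre in the product, with four different groups, and the structure shows one configuration. Gas phase, electronic energies, barriers from the reactant at its lowest located minimum; the geometries come from B3LYP-D3(BJ)/def2-SVP. 16.2 kcal/mol at B3LYP-D3(BJ)/def2-SVP, 12.9 kcal/mol at ωB97M-V/def2-TZVP: this step's barrier moves by -3.3 kcal/mol between the two. Among the 87 steps of its class computed alike the median move is -1.5 kcal/mol; between -2.9 kcal/mol and -0.6 kcal/mol lie eight of ten: this step lies under the lower end of that span. The barrier at B3LYP-D3(BJ)/def2-SVP with the class's median added came within 1.4 kcal/mol of the barrier at ωB97M-V/def2-TZVP in eight of ten or more of these steps: allow for as much on a next step of the class. On this step itself 16.2 kcal/mol with the median added gives 14.7 kcal/mol, 1.8 kcal/mol from the 12.9 kcal/mol at ωB97M-V/def2-TZVP: outside that allowance; without the median added the miss is 3.3 kcal/mol; this step is one of the 87 steps counted.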